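`CO/[CH:7]=[CH:9]\C.C[C:3](=[O:2])[O:8][OH:6]>>CO[C@@H:7]1[C@H:9](C)[O:6]1.C[C:3]([OH:2])=[O:8]`

`CO/[CH:7]=[CH:9]\C.FC(F)(F)[C:3](=[O:2])[O:8][OH:6]>>CO[C@@H:7]1[C@H:9](C)[O:6]1.FC(F)(F)[C:3]([OH:2])=[O:8]`

The pair shown is made of two reactions of a single class: each time, from left to right as drawn, an epoxidation of an alkene by a peracid (the Prilezhaev reaction).

Same in both: the alkene on the left-hand side, with C7 double-bonded to C9, a methoxy group on C7 and a methyl group on C9. Its partner on that side is a peracid each time: C3 has a double bond to O2 and a single bond to O8, O8 is bonded to O6, and O6 carries H6. The right-hand side holds an epoxide and a carboxylic acid. An epoxide is a three-membered ring. Here its ring atoms are C7, C9 and O6. In the acid, C3 has a double bond to O8 and a single bond to O2, and the former H6 sits on O2.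

Reading across, for both members: three bonds are new on the right, C9-O6, C7-O6 and H6-O2. Two are gone, O6-H6 and O6-O8. C9-C7 drops to a single bond, C3-O2 drops to a single bond, and O8-C3 rises to a double bond.

The one changed group is on C3: a methyl group in the methyl member, a trifluoromethyl group in the trifluoromethyl member. On the left it is bonded to C3 of the peracid, on the right to C3 of the acid, so on both sides it stands on an atom whose bonds to O2 and O8 change. On the left, C3 and O8 stand between it and O6.

Both reaction energies are defined alike: the difference between the separate, relaxed molecules of the two sides, with the left-hand side subtracted; neither kind of energy has structures of its own: structures and harmonic frequencies are those of B3LYP-D3(BJ)/def2-SVP; what is compared throughout is the reaction energy at B3LYP-D3(BJ)/def2-SVP in the gas phase; which member has the lower, that is the more negative, reaction energy is said only for differences above 1.0 kcal/mol; a molecule's zero-point-corrected energy takes in, beside the electronic energy, the energy that its harmonic vibrations keep at absolute zero.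

In electronic energy, -52.1 kcal/mol is computed as the reaction energy of the methyl member, -55.6 kcal/mol as that of the trifluoromethyl member; the difference comes to 3.5 kcal/mol, and the lower value belongs to the trifluoromethyl member.

The methyl member has a reaction energy of -50.6 kcal/mol in the zero-point-corrected energy, the trifluoromethyl member one of -54.0 kcal/mol, so that the trifluoromethyl member lies 3.4 kcal/mol lower.

Subtracting the methyl member's reaction energy from the trifluoromethyl member's gives the energy of a formal exchange: the trifluoromethyl member's reaction forwards, the methyl member's backwards.

From electronic energy to the zero-point-corrected energy, +1.5 kcal/mol is the shift of the methyl member's reaction energy and +1.6 kcal/mol that of the trifluoromethyl member's; the difference reads -3.5 kcal/mol in electronic energy and -3.4 kcal/mol in the zero-point-corrected energy and so changes by 0.1 kcal/mol.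

Within the class (756 counted pairs from 492 reactions), a pair's difference changes by a median of 0.1 kcal/mol, against 1.5 kcal/mol for a reaction energy alone, both as sizes; in eight pairs out of ten the change is 0.2 kcal/mol or less; of 418 pairs with a lower member in electronic energy, that member is still the lower in the zero-point-corrected energy in 384, the other one in none, and the call is too close in 34; this pair is one of the pairs counted for the class.

In the case of one more pair from this class, take the difference in the zero-point-corrected energy to be its value in electronic energy: within 0.2 kcal/mol of that value eight times out of ten; in 384 of the 418 ranked pairs the lower member stays the same; a difference changes by 0.1 kcal/mol in the median, a reaction energy on its own shifts by 1.5 kcal/mol: at least twice as much; the counts compare one setting with the other and give no verdict on the harmonic treatment.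

This pair's own difference changes by 0.1 kcal/mol between the two settings, within the rule's 0.2 kcal/mol; in electronic energy as in the zero-point-corrected energy, the lower reaction energy belongs to the trifluoromethyl member.

How often such an estimate holds was counted on some computed cases of the class; for further cases it may hold less often.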